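Question: for the rearrangement `OC[C:2]([CH2:6][O:4][CH:8]=[CH2:1])=[CH2:3]>>OC[C:2](=[CH2:6])[CH2:3][CH2:1][CH:8]=[O:4]`, passing through a boat-shaped ring of six reacting atoms, say where the barrier lies, how the two main bond changes are ordered, and how high the climb is.

Start with the structures as drawn. In the reactant `OC[C:2]([CH2:6][O:4][CH:8]=[CH2:1])=[CH2:3]` the oxygen O4 links two fragments. On one side stands a vinyl group, C8 with its terminal methylene C1. On the other side stands the methylene C6, joined to C2, and C2 carries a terminal methylene C3 as well as a hydroxymethyl group. The hydroxymethyl group is attached to C2 in the reactant and in the product `OC[C:2](=[CH2:6])[CH2:3][CH2:1][CH:8]=[O:4]` alike, and none of its own bonds changes. Going round the chain C1, C8, O4, C6, C2, C3 gives the six reacting atoms. C1-C3 forms, and O4-C6 breaks. The bond C8-O4 rises to a double bond, which makes the aldehyde, and C6-C2 rises to a double bond, which makes the new alkene. C1-C8 drops to a single bond, and C2-C3 drops to a single bond.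

What would one expect from this alone? The forecaster reasoned that the shift would pass over a single saddle with no resting place between the two main bond changes, so that the path should run in one stage. It thought that the carbon-oxygen bond is the weak one and should stretch before the new carbon-carbon bond has come equally far. The forecaster argued that the hydroxymethyl group on C2 should steady the positive character arising on the allyl side, and that this should help the breaking bond to go first. The transition state was expected to be central. For the height, the forecaster judged that the substituent should take something off the barrier, while the boat shape should add to it.

Now follow the path from the reactant end. Two conventions are needed: bond orders are Wiberg bond orders in the IAO basis, and barriers are counted from the minimum at the reactant end of the path; unless something else is named they are given in electronic energy, in the gas phase, at B3LYP-D3(BJ)/def2-SVP. Look at the two ends C1 and C3 and at the link from O4 to C6 where the bond changes start: at 1% of the stretch of the path in which the bonds change the electronic energy at B3LYP-D3(BJ)/def2-SVP in the gas phase is 15.1 kcal/mol above the minimum at the reactant end of the path, with C1-C3 at 2.79 Å (bond order 0.03), O4-C6 at 1.50 Å (0.86). The next thing to look for is the top of the energy curve, with the same two bonds in view. There, at 42% of that stretch the energy is 30.5 kcal/mol, with C1-C3 at 2.45 Å (bond order 0.28), O4-C6 at 1.99 Å (0.38). Where does the saddle lie? The transition state lies at 42% of the stretch of the path in which the bonds change. On its position, the blind forecast that the transition state would be central holds: judged by how far the bond changes have come, the transition state is central.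

How are the two changes ordered? O4-C6 is further along than C1-C3 at the transition state. For the path as a whole, the blind forecast that O4-C6 would change before C1-C3 along the path holds: along the path O4-C6 changes before C1-C3. The forecast that the path would run in one stage holds: along the path the bonds change in one stage.

How high is the climb? The path's own top corresponds to a barrier of 30.5 kcal/mol in electronic energy above the minimum at the reactant end of the path at B3LYP-D3(BJ)/def2-SVP in the gas phase. A single-point energy on the same geometries gives a barrier of 37.1 kcal/mol in electronic energy above the minimum at the reactant end of the path at ωB97M-V/def2-TZVP//B3LYP-D3(BJ)/def2-SVP in the gas phase. Regarding the height, the blind forecast of 34.0 kcal/mol for the barrier in electronic energy above the minimum at the reactant end of the path at B3LYP-D3(BJ)/def2-SVP in the gas phase was 3.5 kcal/mol too high.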